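How far does the barrier of this step move between two kinds of calculation, and what does that say for a next step of its kind: `C[C:5](C[C:6](O)(O)[CH:8]=O)=[O:2]>>C[C@:5]1([O:2][CH:8]=O)C[C:6]1(O)O`?

Two bonds have to form, C6-C5 and C8-O2; one has to break, C6-C8; and C5-O2 drops to a single bond. The steps of one class all share one pattern of changing bonds between the same elements; in this step a carbon-carbon bond forms, a carbon-oxygen bond forms, a carbon-carbon bond breaks and a carbon-oxygen double bond becomes a single bond; the members are steps that start from one molecule, taken from two public data sets and computed anew. In the steps of one class the same bonds change and the same ones share an atom; the members have at most 10 non-hydrogen atoms.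

Now let us look patiently at what sits on those atoms. The reactant is an open chain of five carbons. C5 is a ketone carbon: it carries a methyl group, its double bond to O2 and a methylene group. That methylene group links C5 to C6, and the two carbons that are to bond stand one atom apart. C6 is a geminal diol carbon, with two hydroxyl groups, and it is also bonded to C8. C8 is the carbon of an aldehyde group, with one hydrogen and a double bond to an oxygen of its own, which carries no label. Along the chain, O2 and C8 lie four bonds apart.

What is new in the product is a three-membered carbon ring made of C5, the methylene carbon and C6. C5 now bears the methyl group and O2, and it is drawn with a defined configuration. O2 links C5 to C8, which is now the carbon of a formate ester.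

On geometries from B3LYP-D3(BJ)/def2-SVP throughout: electronic energies in the gas phase, with barriers from the minimum at the reactant end of the path. The barrier of this step: 70.1 kcal/mol at M06-2X/def2-TZVP; 72.6 kcal/mol at ωB97M-V/def2-TZVP; the move, +2.5 kcal/mol. In its class, 119 steps computed alike, the same change comes to +0.6 kcal/mol in the median and to between -1.3 kcal/mol and +2.0 kcal/mol in eight of ten: this step lies over the upper end of that span. Here the allowance outweighs the class's median move, +0.6 kcal/mol; for a next step of this class computed alike, add the class's median to its barrier at M06-2X/def2-TZVP and allow 1.9 kcal/mol either way for the barrier at ωB97M-V/def2-TZVP: it held in eight of ten or more of these steps. With nothing added this step's barriers at M06-2X/def2-TZVP and at ωB97M-V/def2-TZVP lie 2.5 kcal/mol apart; the class's median added gives a sum of 70.7 kcal/mol, 1.9 kcal/mol away: within the allowance; the allowance is the greater distance from the median to an end of the span, so a step past the end nearer the median may still lie within it. The 119 steps counted include this step.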